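`C=[C:3](C)[CH:9]=O.CC[NH:4]C`

H4-C3 and N4-C9 have to form and N4-H4 and C3-C9 have to break in the reaction `C=[C:3](C)[CH:9]=O.CC[NH:4]C>>CC[N:4](C)[CH:9]=O.C=[CH:3]C`. In this step, as in every member of its class, a carbon-hydrogen bond forms, a carbon-nitrogen bond forms, a carbon-carbon bond breaks and a hydrogen-nitrogen bond breaks; the members are steps that start from two molecules, all from a public data set and recomputed here. For the class it counts which bonds change and which of them share an atom, nothing else in the molecules; no member has more than 10 non-hydrogen atoms. One reactant, `C=[C:3](C)[CH:9]=O`, is an aldehyde whose carbonyl carbon C9 is attached to C3, an alkene carbon. C3 carries a methyl group and a double bond to a terminal methylene carbon, and C9 carries one hydrogen and the oxygen. C3-C9 is the single bond between the carbon-carbon double bond and the carbon-oxygen double bond. The other reactant, `CC[NH:4]C`, is a secondary amine whose nitrogen N4 bears an ethyl group, a methyl group and the hydrogen H4. H4 changes partner: N4-H4 breaks and H4-C3 forms. The formyl group, C9 with its hydrogen and oxygen, changes partner as well: C3-C9 breaks and N4-C9 forms. At the saddle point the reacting atoms form a ring of four atoms. What is new in the products is the N4-C9 bond of the amide `CC[N:4](C)[CH:9]=O`, where N4 now bears the ethyl group, the methyl group and the formyl carbon C9, and the H4-C3 bond of propene, `C=[CH:3]C`, where C3 now bears the former H4 in place of C9. Gas phase, electronic energies, barriers from the separated molecules; the geometries come from B3LYP-D3(BJ)/def2-SVP. From M06-2X/def2-TZVP to ωB97M-V/def2-TZVP this step's barrier goes from 61.2 kcal/mol to 62.1 kcal/mol: by +0.9 kcal/mol. Eight of ten of the 90 steps of its class computed alike show a move between +0.1 kcal/mol and +1.1 kcal/mol, with a median of +0.6 kcal/mol: this step lies inside that span. Add the class's median to a barrier at M06-2X/def2-TZVP: in eight of ten or more of these steps the sum lay within 0.5 kcal/mol of the barrier at ωB97M-V/def2-TZVP; on a next step of the class allow for as much. This step's own barriers, 61.2 kcal/mol at M06-2X/def2-TZVP and 62.1 kcal/mol at ωB97M-V/def2-TZVP, differ by 0.9 kcal/mol; the class's median added gives a sum of 61.8 kcal/mol, 0.3 kcal/mol away: within the allowance. The 90 steps counted include this step.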